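`COC(OC)/[C:4](=[CH:7]/[O:2][C:9](C)=O)[C:3](C)=[O:5]>>COC(OC)/[C:4]([CH:7]=[O:2])=[C:3](\C)[O:5][C:9](C)=O`

`CC(C)C/[C:4](=[CH:7]/[O:2][C:9](C)=O)[C:3](C)=[O:5]>>CC(C)C/[C:4]([CH:7]=[O:2])=[C:3](\C)[O:5][C:9](C)=O`

Each of the two reactions drawn here, read from left to right, is a 1,5-shift of an acyl group between the two oxygens of an enol ester of a 1,3-dicarbonyl compound.

The two structures differ in a single group, the one on C4: the dimethoxymethyl member carries there a carbon with one hydrogen and two methoxy groups, the isobutyl member a methylene carbon joined to an isopropyl end. The rest is common to both reactants. C4 is double-bonded to C7, which carries one hydrogen and the ester oxygen O2; O2 is acylated by C9, the carbonyl carbon of an acetyl group. C4 also bears C3, a ketone carbon with a methyl group and the carbonyl oxygen O5. In both reactions O5-C9 forms and O2-C9 breaks, so C9 passes from one oxygen to the other. In the same step C7-O2 rises to a double bond, C4-C7 drops to a single bond, C3-C4 rises to a double bond and O5-C3 drops to a single bond. The varied group sits on the middle atom of the chain O2, C7, C4, C3, O5: C4 belongs to neither bond that forms or breaks, stands next to C3 and C7, and changes its double-bond partner. Each product is an aldehyde at C7, with O2 as its carbonyl oxygen, and an enol ester at C3, whose O5 bears the acetyl group.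

Which barrier is the lower is said only for gaps over 1.0 kcal/mol; every barrier below is an electronic energy in the gas phase; the geometries come from B3LYP-D3(BJ)/def2-SVP for both levels; the zero of both barriers is the reactant at its lowest located minimum.

The dimethoxymethyl member comes to a barrier of 13.2 kcal/mol at B3LYP-D3(BJ)/def2-SVP, the isobutyl member to one of 16.6 kcal/mol, a gap of 3.4 kcal/mol with the dimethoxymethyl member as the lower.

The dimethoxymethyl member's barrier stands at 15.6 kcal/mol and the isobutyl member's at 18.6 kcal/mol at ωB97M-V/def2-TZVP; between the two lies a gap of 3.0 kcal/mol, the dimethoxymethyl member being the lower.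

The barriers move by +2.4 kcal/mol for the dimethoxymethyl member and by +2.0 kcal/mol for the isobutyl member between B3LYP-D3(BJ)/def2-SVP and ωB97M-V/def2-TZVP; taken as the isobutyl member's barrier less the dimethoxymethyl member's, the gap is +3.4 kcal/mol at B3LYP-D3(BJ)/def2-SVP and +3.0 kcal/mol at ωB97M-V/def2-TZVP, a move of 0.4 kcal/mol.

Across 311 counted pairs of 235 reactions in this class, a barrier's move has a median size of 1.9 kcal/mol, a gap's move one of 0.4 kcal/mol, and eight of ten gaps move by no more than 0.8 kcal/mol; where the gap is called at B3LYP-D3(BJ)/def2-SVP, in 175 pairs, the order holds at ωB97M-V/def2-TZVP in 146, turns in none and is too close to call in 29; the count holds this pair too.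

Should a further pair of this class come up, the gap at B3LYP-D3(BJ)/def2-SVP carries over to ωB97M-V/def2-TZVP as it is, within 0.8 kcal/mol in eight cases of ten; against a gap's 0.4 kcal/mol, a barrier's own median move is 1.9 kcal/mol: twice as much or more; the 0.8 kcal/mol comes from the spread of the gaps' moves and holds nothing of the error of either level.

For this pair the gap's move is 0.4 kcal/mol: within the 0.8 kcal/mol of eight in ten; and the order stands: the lower barrier is the dimethoxymethyl member's at B3LYP-D3(BJ)/def2-SVP and at ωB97M-V/def2-TZVP.

How often such an estimate holds was counted on some computed cases of the class; for further cases it may hold less often.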